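`C[C:6]#[N+:5][S-:3].C[C:4](C)=[N:7]CC#N`

Student: I can draw this addition two ways round; how do I tell the two apart, and what does the calculation say about each?

Tutor: Which atom of the partner's double bond, C4 or N7, ends up joined to S3? Begin with the two molecules, `C[C:6]#[N+:5][S-:3]` and `C[C:4](C)=[N:7]CC#N`, and read them atom by atom. The dipole carries a methyl group on C6, and its chain runs from C6 through N5 to S3. The partner carries two methyl groups on C4, and N7 bears a methylene arm that ends in a cyano group. C6 and S3 each need a new bond, and C4 and N7 are the atoms that receive them. That leaves two pairings.

Here is one of them as a reaction: `C[C:6]#[N+:5][S-:3].C[C:4](C)=[N:7]CC#N>>C[C:6]1=[N:5][S:3][C:4](C)(C)[N:7]1CC#N`. C6-N7 forms and S3-C4 forms, giving `C[C:6]1=[N:5][S:3][C:4](C)(C)[N:7]1CC#N`; this is the carbon to dipole sulfur path. In the other pairing, C6-C4 forms and S3-N7 forms, giving `CC1=NSN(CC#N)C1(C)C`; this is the carbon to dipole carbon path. The carbon to dipole carbon path: this way round is one of two ways in which these two partners could add; calculation alone does not settle which way such partners take in an experiment.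

Each drawn product holds a five-membered ring. Walk round the ring of one product and you meet C6, N5, S3, C4 and N7; walk round the other and you meet C6, N5, S3, N7 and C4. On both paths C4-N7 drops to a single bond and C6-N5 drops from a triple to a double bond. Two questions are open. How far have the new bonds come at each transition state, and how high is each barrier?

For what comes next, charges are IAO charges and bond orders are Wiberg bond orders in the IAO basis, at B3LYP-D3(BJ)/def2-SVP. Take the one pairing up to its saddle point. C6-N7 has made 29% of its change in bond order at the transition state of the carbon to dipole sulfur path, and S3-C4 has made 24% of its change in bond order. Now do the same for the other pairing. C6-C4 has made 40% of its change in bond order at the transition state of the carbon to dipole carbon path, and S3-N7 has made 33% of its change in bond order. As for where these saddle points lie on the way, the transition state is early in both paths.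

Now for the heights. The level here is ωB97M-V/def2-TZVP//B3LYP-D3(BJ)/def2-SVP in the gas phase and the kind of energy electronic energy, save where another is named; a barrier is measured from the separated molecules. With that convention in place, going from the carbon to dipole sulfur path to the carbon to dipole carbon path raises the barrier in electronic energy above the separated molecules at ωB97M-V/def2-TZVP//B3LYP-D3(BJ)/def2-SVP in the gas phase by 11.9 kcal/mol, from 6.5 kcal/mol to 18.4 kcal/mol. On these barriers, the carbon to dipole sulfur path is favoured over the carbon to dipole carbon path, of the paths computed. The geometry optimisation has barriers of its own, and the barrier in electronic energy above the separated molecules at B3LYP-D3(BJ)/def2-SVP in the gas phase on the carbon to dipole sulfur path, 0.8 kcal/mol, is lower than that on the carbon to dipole carbon path, 12.0 kcal/mol. Now look past the saddle points to the two products. In the calculation, the reaction energy in electronic energy between the separate, relaxed molecules of the two sides at ωB97M-V/def2-TZVP//B3LYP-D3(BJ)/def2-SVP in the gas phase on the carbon to dipole carbon path, -34.1 kcal/mol, is higher than that on the carbon to dipole sulfur path, -44.8 kcal/mol.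

In what do the two transition states differ? Start with the partner's atoms, which carry a charge of 0.20 e on C4 at the transition state of the carbon to dipole sulfur path and a charge of -0.28 e on N7. The same two atoms carry a charge of 0.13 e on C4 at the transition state of the carbon to dipole carbon path and a charge of -0.31 e on N7. Then comes S3 of the dipole, where the charge on S3 at the transition state of the carbon to dipole carbon path, 0.15 e, is more positive than that at the transition state of the carbon to dipole sulfur path, -0.10 e. At C6, the other end of the dipole, the charge on C6 at the transition state of the carbon to dipole sulfur path, 0.17 e, is more positive than that at the transition state of the carbon to dipole carbon path, 0.10 e. Does the charge on C6 at the transition state go along with the barrier here? In this pair the lower barrier in electronic energy above the separated molecules at ωB97M-V/def2-TZVP//B3LYP-D3(BJ)/def2-SVP in the gas phase goes with the more positive charge on C6 at the transition state.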